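Groups first, straight off the drawing `[H]/N=[CH:7]/[N+:6](=[O:3])[C:8]([O-:2])=[CH2:9]>>[H]/N=[CH:7]/[O:2][C:8](=[CH2:9])[N:6]=[O:3]`: C7 carries one hydrogen and a double bond to an imine nitrogen, N6 carries the formal positive charge and a double bond to O3, and O2 carries the formal negative charge. The steps classed with this one are steps that start from one molecule, taken from a public data set and computed anew; they share one pattern of bonds with it: a carbon-oxygen bond forms and a carbon-nitrogen bond breaks. The class takes in which changing bonds share an atom and leaves out all else in a structure; in size the members go up to 10 non-hydrogen atoms.

The reactant is a single open-chain molecule with seven non-hydrogen atoms, branched at N6 and at C8, and neutral overall. The imine carbon C7 is bonded to N6, and N6 is bonded to C8 as well. C8 is the link between the two charged atoms: it bears N6, O2 and a double bond to the methylene end C9. O2 is bonded to C8 alone, and C7 and O2 share no bond as drawn. The new bond is C7-O2, and C7-N6 breaks. These two changing bonds share C7, and the imine carbon changes partner from N6 to O2, two atoms that both hang on C8. The product `[H]/N=[CH:7]/[O:2][C:8](=[CH2:9])[N:6]=[O:3]` holds the same atoms and has no formal charges. O2 now bridges C7 and C8, and N6 now bears C8 and O3 alone, as a nitroso group.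

Electronic energies in the gas phase, barriers from the minimum at the reactant end of the path; both levels on geometries from B3LYP-D3(BJ)/def2-SVP. This step's barrier reads 20.8 kcal/mol at M06-2X/def2-TZVP and 19.3 kcal/mol at ωB97M-V/def2-TZVP, a move by -1.5 kcal/mol. The 145 steps of its class computed alike show -2.1 kcal/mol in the median for that change, eight of ten between -3.2 kcal/mol and +0.1 kcal/mol: this step lies inside that span. A median move of -2.1 kcal/mol is less than the scatter around it: the allowance counts for more than the median; for a next step of this class computed alike, add the class's median to its barrier at M06-2X/def2-TZVP and allow 2.2 kcal/mol either way for the barrier at ωB97M-V/def2-TZVP: it held in eight of ten or more of these steps. Taken as it is, this step's barrier at M06-2X/def2-TZVP misses the one at ωB97M-V/def2-TZVP by 1.5 kcal/mol; adding the median gives 18.7 kcal/mol and leaves 0.6 kcal/mol: within the allowance. This step is one of the 145 steps counted.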